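Bonds to track in `C1COC([C@H:2]2[CH:3]=[CH:1][O:7]2)O1>>C1COC(/[CH:2]=[CH:3]/[CH:1]=[O:7])O1`: O7-C2 breaks, O7-C1 rises to a double bond, C3-C2 rises to a double bond, and C1-C3 drops to a single bond. No new pair of atoms gets joined here. The reactant holds a four-membered ring of O7, C2, C3 and C1, with the double bond between C3 and C1. C2 also carries a five-membered ring with two oxygens, and none of that ring's bonds are in the change. On the right, the four-membered ring is gone and an open chain ends in an aldehyde group made of C1 and O7.

The step drawn here, read from left to right, is a four-electron ring opening of a 2H-oxete.

Note for later: the saddle point and the minima on both sides were optimised once, at B3LYP-D3(BJ)/def2-SVP, in gas phase. Every other level here is a single point on those structures. What does it cost to pull this ring open? How far does that number differ from level to level? And how does the reaction energy read at each one?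

For the energies: the level is B3LYP-D3(BJ)/def2-SVP in the gas phase and the energies are given in electronic energy, unless something else is named; a barrier is counted from the reactant at its lowest located minimum.

Shifts come next, one change at a time. Start with the dispersion term, on the same basis set. At B3LYP-D3(BJ)/def2-SVP, in electronic energy, the D3(BJ) dispersion term moves the barrier, counted from the reactant at its lowest located minimum, by 0.4 kcal/mol, which counts as about the same. Now the basis set, with the dispersion term kept. In electronic energy in the gas phase, the change from B3LYP-D3(BJ)/def2-SVP to B3LYP-D3(BJ)/6-31G(d)//B3LYP-D3(BJ)/def2-SVP moves the barrier, counted from the reactant at its lowest located minimum, by 1.0 kcal/mol, which counts as about the same.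

Now the barriers themselves, in that same order, with the optimisation's own level as the starting point. The step has a 24.9 kcal/mol barrier in electronic energy above the reactant at its lowest located minimum at B3LYP-D3(BJ)/def2-SVP in the gas phase. With the dispersion term left off, the saddle point sits at a 25.3 kcal/mol barrier in electronic energy above the reactant at its lowest located minimum at B3LYP/def2-SVP//B3LYP-D3(BJ)/def2-SVP in the gas phase. On the other basis set, the calculation finds a 23.9 kcal/mol barrier in electronic energy above the reactant at its lowest located minimum at B3LYP-D3(BJ)/6-31G(d)//B3LYP-D3(BJ)/def2-SVP in the gas phase.

Last, the two ends of the step, the open chain against the ring, in the same order of levels. The optimisation's own level brings a -28.0 kcal/mol reaction energy in electronic energy between the separate, relaxed molecules of the two sides at B3LYP-D3(BJ)/def2-SVP in the gas phase. Next comes a -28.3 kcal/mol reaction energy in electronic energy between the separate, relaxed molecules of the two sides at B3LYP/def2-SVP//B3LYP-D3(BJ)/def2-SVP in the gas phase. The other basis set brings a -28.8 kcal/mol reaction energy in electronic energy between the separate, relaxed molecules of the two sides at B3LYP-D3(BJ)/6-31G(d)//B3LYP-D3(BJ)/def2-SVP in the gas phase.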